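Let us start with the drawing on the board, `COC(=O)C[C@@:5]1(C(F)(F)F)[CH2:9][C:2](=O)[O:3]1`. We have a four-membered lactone ring. Its atoms, going round, are C5, C9, C2 and O3. C5 carries two groups outside the ring: a trifluoromethyl group and a methylene that leads on to a methyl ester. C9 is the ring methylene, with two hydrogens on it. C2 is the ring carbonyl carbon, and O3 is the ring oxygen that joins C2 back to C5.

Two ways of taking this ring apart are on the board, and each cuts a pair of opposite ring bonds. On the ketene path, C9-C5 breaks and O3-C2 breaks. C5-O3 rises to a double bond and C9-C2 rises to a double bond. The pieces that leave are the ketone `COC(=O)C[C:5](=[O:3])C(F)(F)F` and the ketene `[CH2:9]=[C:2]=O`. On the carbon dioxide path, C9-C2 breaks and C5-O3 breaks. C9-C5 rises to a double bond and O3-C2 rises to a double bond. That path leaves the alkene `C=C(CC(=O)OC)C(F)(F)F` and carbon dioxide, `O=C=O`. Each bond that breaks on one path gains double-bond character on the other.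

What should we look for before any number appears? The forecaster reasoned that carbon dioxide would be an exceptionally stable fragment. The forecaster expected that this stability would pull down the transition state on that path. Ketene was expected to be a high-energy partner, and the ketone beside it was expected to suffer from the trifluoromethyl group next to its carbonyl. The forecaster thought that the ketene path would also have to break a strong carbon-carbon bond. It reasoned that the trifluoromethyl group would penalise positive charge at C5 on the carbon dioxide path, and that this would narrow the preference for that path without reversing it. The forecaster expected that the loss of carbon dioxide would have the lower barrier, and that the gap would be clear.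

Unless something else is named, an energy here is an electronic energy at ωB97M-V/def2-TZVP on geometries from B3LYP-D3(BJ)/def2-SVP in the gas phase, and a barrier is counted from the reactant at its lowest located minimum. On the order of the two barriers: the blind forecast that the loss of carbon dioxide path would have the lower barrier holds: the barrier in electronic energy above the reactant at its lowest located minimum at ωB97M-V/def2-TZVP//B3LYP-D3(BJ)/def2-SVP in the gas phase on the loss of carbon dioxide path, 46.9 kcal/mol, is lower than that on the loss of a ketene path, 56.0 kcal/mol. The blind forecast of 10.0 kcal/mol for the gap by which the loss of carbon dioxide path would lie below the other, both barriers taken in electronic energy above the reactant at its lowest located minimum at ωB97M-V/def2-TZVP//B3LYP-D3(BJ)/def2-SVP in the gas phase, came out 0.9 kcal/mol too large, which counts as a hit.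

With the barriers on the board, we go back to the ring and follow each path up to its saddle point. The bond orders are of Wiberg's kind, in the IAO basis, at B3LYP-D3(BJ)/def2-SVP.

We take the ketene path and ask how far apart the two breaking ring bonds stand at the top. The optimised structure has C9-C5 at 1.89 Å and O3-C2 at 2.20 Å at the transition state of the loss of a ketene path. In bond-order terms, C9-C5 has covered 47% of the way to its product bond order, and O3-C2 has covered 81% of the way to its product bond order. Set side by side, these two give a sequence: at the transition state of the loss of a ketene path, O3-C2 is further along than C9-C5.

Now we ask the same questions of the carbon dioxide path, with its own pair of ring bonds. At that saddle point we find C9-C2 at 1.81 Å and C5-O3 at 2.12 Å at the transition state of the loss of carbon dioxide path. Again in bond-order terms, C9-C2 has covered 45% of the way to its product bond order, and C5-O3 has covered 77% of the way to its product bond order. The sequence on this path reads across directly: at the transition state of the loss of carbon dioxide path, C5-O3 is further along than C9-C2. And where along its path does each saddle point fall? The transition state is late in both paths.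

Now we stand the two saddle points on their common zero. The loss of carbon dioxide path is favoured over the loss of a ketene path, of the paths computed. In numbers, the barrier in electronic energy above the reactant at its lowest located minimum at ωB97M-V/def2-TZVP//B3LYP-D3(BJ)/def2-SVP in the gas phase of the loss of carbon dioxide path lies 9.1 kcal/mol below that of the loss of a ketene path.

What of the energy balance between the two sides of each reaction? The reaction energy in electronic energy between the separate, relaxed molecules of the two sides at ωB97M-V/def2-TZVP//B3LYP-D3(BJ)/def2-SVP in the gas phase on the loss of a ketene path, 36.0 kcal/mol, is higher than that on the loss of carbon dioxide path, -7.4 kcal/mol.

One last comparison sets the two barriers from the geometry calculations side by side: the barrier in electronic energy above the reactant at its lowest located minimum at B3LYP-D3(BJ)/def2-SVP in the gas phase on the loss of carbon dioxide path, 41.3 kcal/mol, is lower than that on the loss of a ketene path, 55.3 kcal/mol.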